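`C/[C:8]([CH3:2])=[CH:3]/[CH:1]=[N:4]/c1cccc(Cl)c1`

The hydrogen H2 sits on the methyl carbon C2, and C2 is bonded to C8, which carries a second methyl group. C8 is doubly bonded to C3, C3 is singly bonded to C1, and C1 is doubly bonded to N4, the imine nitrogen, which bears a chlorophenyl ring. The reaction as drawn is `C/[C:8]([CH3:2])=[CH:3]/[CH:1]=[N:4]/c1cccc(Cl)c1>>C[C:8](=[CH2:2])/[CH:3]=[CH:1]\[NH:4]c1cccc(Cl)c1`.

What must change? H2-N4 forms and H2-C2 breaks. In the drawing, C2-C8 rises to a double bond, C8-C3 drops to a single bond, C3-C1 rises to a double bond and C1-N4 drops to a single bond. As drawn, from left to right, this step is a [1,5] sigmatropic shift of hydrogen from a methyl group, cis to the imine carbon and facing the lone pair of nitrogen, to the nitrogen of a 1-azadiene, giving a dienamine.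

How should such a step run, and what should it cost? The forecaster reasoned that everything would happen in one concerted event with a single transition state. It reasoned that H2-C2 at the methyl group would be strong and unactivated, which is mistaken, since this C-H bond is allylic and so activated. The forecaster argued that the migrating hydrogen would have to be half-bonded to both ends at once. The imine nitrogen should be a better acceptor of hydrogen than a carbon, and it should lower the cost somewhat. The forecaster judged that reactant and product would lie close in energy, so that the transition state should stay near the middle. It expected H2-C2 to lengthen a little ahead of the formation of H2-N4.

For all that comes now, unless something else is named, an energy here is an electronic energy at B3LYP-D3(BJ)/def2-SVP in the gas phase, and a barrier is counted from the minimum at the reactant end of the path. By bond order is meant the Wiberg bond order in the IAO basis. Start with H2 between C2 and N4: at 4% of the stretch of the path in which the bonds change the electronic energy at B3LYP-D3(BJ)/def2-SVP in the gas phase is 9.6 kcal/mol above the minimum at the reactant end of the path, with H2-N4 at 1.93 Å (bond order 0.05), H2-C2 at 1.10 Å (0.88).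

Where does the transition state lie? The transition state comes at 44% of the stretch of the path in which the bonds change. The blind forecast that the transition state would be central holds: judged by how far the bond changes have come at the transition state, 52% on average (under 40% early, over 60% late), the transition state is central; the per cent of the stretch says where it lies on the way, which is another measure.

How far along are H2-C2 and H2-N4 at the transition state? At the transition state, H2-C2 and H2-N4 are about equally far along. H2-C2 reaches half of its change at 43% of the stretch of the path in which the bonds change, and H2-N4 reaches half of its change at 44% of that stretch. The blind forecast that H2-C2 would change before H2-N4 along the path stays open: the calculation does not settle it.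

How many stages does the path run through? The forecast that the path would run in one stage holds: the path runs in one stage.

How high is the climb? It comes out as a barrier of 29.0 kcal/mol in electronic energy above the minimum at the reactant end of the path at ωB97M-V/def2-TZVP//B3LYP-D3(BJ)/def2-SVP in the gas phase. The path itself has a barrier of 25.2 kcal/mol in electronic energy above the minimum at the reactant end of the path at B3LYP-D3(BJ)/def2-SVP in the gas phase. The blind forecast of 33.0 kcal/mol for the barrier in electronic energy above the minimum at the reactant end of the path at B3LYP-D3(BJ)/def2-SVP in the gas phase lies 7.8 kcal/mol over the calculated value.

Next, look again at H2, C2 and N4: at 95% of the stretch of the path in which the bonds change the electronic energy at B3LYP-D3(BJ)/def2-SVP in the gas phase is 9.1 kcal/mol above the minimum at the reactant end of the path, with H2-N4 at 1.02 Å (bond order 0.82), H2-C2 at 1.93 Å (0.06).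

The point at 95% of that stretch is not the path's end: its energy stands 7.6 kcal/mol above the minimum at the product end of the path. The calculation gives a reaction energy of 1.5 kcal/mol in electronic energy between the minima at the two ends of the path at B3LYP-D3(BJ)/def2-SVP in the gas phase.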